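A forecaster could see the structures, the bonds that change, the level and the medium, but it could see no number of the calculation. The step as drawn is `O=[c:7]1[o:8][c:1](-c2cccc(-c3ccccc3)c2)[n:9][s:6]1>>O=[C:7]=[O:8].c1ccc(-c2cccc([C:1]#[N+:9][S-:6])c2)cc1`. As drawn, from left to right, this step is a loss of carbon dioxide from a 1,3,4-oxathiazol-2-one to a nitrile sulfide. The ring of `O=[c:7]1[o:8][c:1](-c2cccc(-c3ccccc3)c2)[n:9][s:6]1` has five atoms: C1, N9, S6, C7 and O8. C7 carries the carbonyl oxygen, and C1 carries the biphenyl group. Two bonds break, C1-O8 and S6-C7. C7 leaves with O8 and the carbonyl oxygen as carbon dioxide, `O=C=O`, and C1, N9 and S6 remain in the nitrile sulfide `[S-][N+]#Cc1cccc(-c2ccccc2)c1`.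

What has to be known? How far each bond has stretched at the saddle point, what that saddle point looks like, and how high it lies.

The forecaster reasoned that both bonds would be stretched at the saddle point without being fully broken. It expected both fragments to be still clearly connected there. It concluded that the transition state would be central. S6-C7 was thought to start as the longer and softer bond, and it should reach the greater length of the two. The forecaster guessed a length for each bond. The forecaster reasoned that two bonds would have to lengthen together before the stability of carbon dioxide could be felt. It expected the entropy gained in fragmentation to trim the free-energy cost. It guessed a barrier from these two considerations.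

Now the stretched bonds, one at a time. The optimised structures have C1-O8 at 1.37 Å at the reactant end of the path, then C1-O8 at 2.05 Å at the transition state. The forecast of 1.95 Å for C1-O8 is 0.10 Å shorter than the calculated value and counts as a hit. Next come S6-C7 at 1.79 Å at the reactant end of the path and S6-C7 at 2.19 Å at the transition state. The forecast of 2.35 Å for S6-C7 is 0.16 Å longer than the calculated value.

Is this structure a true saddle point, and does anything lie beside it on the path? It carries a single imaginary frequency of 406i cm-1. The path has a single stage.

How far have the breaking bonds come at that point? Charges are IAO charges and bond orders are Wiberg bond orders in the IAO basis, at B3LYP-D3(BJ)/def2-SVP. The saddle point holds C1-O8 with a bond order of 0.27 at the transition state and S6-C7 with a bond order of 0.53. C1-O8 has covered 74% of the way to its product bond order, and S6-C7 has covered 49% of the way to its product bond order. On average the two breaking bonds stand at 62% of their change in bond order. The blind forecast that the transition state would be central does not hold: the saddle point is late. At the transition state, S6-C7 is less advanced than C1-O8. In the motion across the saddle point, C1-O8 makes up 60% of the stretching of the two breaking bonds in the imaginary mode, and S6-C7 makes up 40% of the stretching of the two breaking bonds in the imaginary mode.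

What of the bonds that remain? The same structure has C1-N9 with a bond order of 2.22 at the transition state and C7-O8 with a bond order of 1.54.

And where does the charge sit? For sulfur the calculation has S6 with a charge of 0.35 e at the reactant end of the path, then S6 with a charge of 0.11 e at the transition state. For the ring oxygen it has O8 with a charge of -0.30 e at the reactant end of the path, then O8 with a charge of -0.44 e at the transition state.

The remaining question is the height of the climb, and here energies are given in free energy (low modes after Grimme, 1 M) at ωB97X-D/def2-SVP//B3LYP-D3(BJ)/def2-SVP in the gas phase, unless something else is named, and a barrier is counted from the reactant at its lowest located minimum. The step carries a 6.4 kcal/mol reaction energy in free energy (low modes after Grimme, 1 M) between the separate, relaxed molecules of the two sides at ωB97X-D/def2-SVP//B3LYP-D3(BJ)/def2-SVP in the gas phase. How much does a surrounding medium move the height? Going from the gas phase to the SMD (solvation model based on density) continuum model of acetonitrile at B3LYP-D3(BJ)/def2-SVP, in electronic energy, lowers the barrier, counted from the reactant at its lowest located minimum, by 1.5 kcal/mol. Going from the gas phase to the SMD (solvation model based on density) continuum model of toluene at B3LYP-D3(BJ)/def2-SVP, in electronic energy, moves the barrier, counted from the reactant at its lowest located minimum, by 0.9 kcal/mol, which counts as about the same.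

And the height itself? With the saddle point and the minima on both sides kept as optimised at B3LYP-D3(BJ)/def2-SVP, the barrier in free energy (low modes after Grimme, 1 M) above the reactant at its lowest located minimum in the gas phase comes to 30.8 kcal/mol at B3LYP-D3(BJ)/def2-SVP, 31.4 kcal/mol at B3LYP/6-31G(d), 38.3 kcal/mol at ωB97M-V/def2-TZVP, 37.8 kcal/mol at ωB97X-D/def2-TZVP and 37.5 kcal/mol at ωB97X-D/def2-SVP. The blind forecast of 32.0 kcal/mol for the barrier in free energy (low modes after Grimme, 1 M) above the reactant at its lowest located minimum at ωB97X-D/def2-SVP//B3LYP-D3(BJ)/def2-SVP in the gas phase lies 5.5 kcal/mol under the calculated value.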